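`COC(=O)C[C:1](=[CH2:2])[CH2:3][S@@:4](C)=[O:7]`

Carbon C1 of the reactant carries three groups: the terminal methylene C2, joined to it by a double bond; the methylene C3; and a further methylene that leads to a methyl ester. C3 is bonded to the sulfur S4, and S4 bears a methyl group and the oxygen O7, drawn with a double bond to sulfur. As drawn, S4 is a stereocentre with a defined configuration. The whole step reads `COC(=O)C[C:1](=[CH2:2])[CH2:3][S@@:4](C)=[O:7]>>COC(=O)C[C:1]([CH2:2][O:7][S:4]C)=[CH2:3]`. The step drawn here, read from left to right, is a [2,3]-sigmatropic rearrangement of an allylic sulfoxide or selenoxide (the Mislow-Evans type).

The reacting atoms make up a chain that runs O7, S4, C3, C1, C2, and its two ends are the atoms that become bonded. C2-O7 forms, so C2 is no longer a terminal methylene and bears the oxygen. C3-S4 breaks, and the sulfur is then attached to the carbon skeleton through oxygen alone. C1-C3 rises to a double bond and C2-C1 drops to a single bond, which makes C3 the new terminal methylene on C1. S4-O7 drops to a single bond. S4 then bears just its methyl group and O7, and the product has no stereocentre as drawn. At the saddle point the reacting atoms form a ring of five atoms, closed by the forming C2-O7 contact. The methyl group on sulfur stays in place through the step, and the methylene with the ester group stays on C1, drawn the same on both sides.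

Electronic energies in the gas phase, barriers from the reactant at its lowest located minimum; both levels on geometries from B3LYP-D3(BJ)/def2-SVP. From B3LYP-D3(BJ)/def2-SVP to B3LYP-D3(BJ)/def2-TZVP this step's barrier goes from 15.8 kcal/mol to 23.2 kcal/mol: by +7.4 kcal/mol. Of its class 63 steps are computed alike: for them that move has a median of +5.6 kcal/mol, and eight of ten lie between +2.4 kcal/mol and +6.9 kcal/mol: this step lies over the upper end of that span. The barrier at B3LYP-D3(BJ)/def2-SVP with the class's median added came within 3.2 kcal/mol of the barrier at B3LYP-D3(BJ)/def2-TZVP in eight of ten or more of these steps: allow for as much on a next step of the class. For this step too the sum came within the allowance: 21.4 kcal/mol, 1.8 kcal/mol from its barrier at B3LYP-D3(BJ)/def2-TZVP; that allowance is the span's longer side: a step can lie beyond the nearer end of the span and within the allowance; with nothing added the two barriers lie 7.4 kcal/mol apart; this step is itself among the 63 steps counted.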